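`[CH2:5]=[NH+:2][CH2-:3].CC(C)(C)O[C:9](C)=[CH2:1]`

Notes to self: a pair that differs in one group. Constant in both reactions: the dipole `[CH2:5]=[NH+:2][CH2-:3]`, with N2 as its middle atom, and an alkene that has a terminal methylene, C1, and a methyl on C9. Two new bonds form, C5-C1 and C3-C9, and they close a five-membered ring that holds N2. In the drawing, C5-N2 and C1-C9 each drop to a single bond.

The tert-butoxy member is `[CH2:5]=[NH+:2][CH2-:3].CC(C)(C)O[C:9](C)=[CH2:1]>>CC(C)(C)O[C@@:9]1(C)[CH2:3][NH:2][CH2:5][CH2:1]1`, and the cyclopentyl member is `[CH2:5]=[NH+:2][CH2-:3].C[C:9](C1CCCC1)=[CH2:1]>>C[C@@:9]1(C2CCCC2)[CH2:3][NH:2][CH2:5][CH2:1]1`.

What differs is the second group on C9: tert-butoxy is bound through its oxygen, cyclopentyl through a ring carbon. C9 gains a bond in this step, and the change sits right on that reacting atom. Two things to settle. What happens to the barrier? And at the transition state, does the change show up only around C9, or at the other new bond as well?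

Unless the sentence names something else, read every energy as electronic energy at ωB97M-V/def2-TZVP on geometries from B3LYP-D3(BJ)/def2-SVP in the gas phase and every barrier as measured from the separated molecules. For the first question, the calculation gives this comparison: from the tert-butoxy member to the cyclopentyl member the barrier in electronic energy above the separated molecules at ωB97M-V/def2-TZVP//B3LYP-D3(BJ)/def2-SVP in the gas phase goes down by 3.1 kcal/mol, from 6.1 kcal/mol to 3.0 kcal/mol.

Now the transition states, one bond at a time. Charges are IAO charges and bond orders are Wiberg bond orders in the IAO basis, at B3LYP-D3(BJ)/def2-SVP. Start with C3-C9, the new bond at the atom that carries the change, and with the charges around the ring. The two members are about the same in the C3-C9 distance, the charge on C5, the charge on C3 and the charge on C1, all at the transition state.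

Then the new bond at the methylene end, the one that joins C5 to C1. C5-C1 at the transition state of the cyclopentyl member, 2.50 Å, is longer than that bond at the transition state of the tert-butoxy member, 2.43 Å.

How evenly do the two new bonds come along in each member? In the computed structures, C5-C1 and C3-C9 are about equally far along at the transition state of the tert-butoxy member, and at the transition state of the cyclopentyl member, C5-C1 and C3-C9 are about equally far along.

C9 is the atom to check for charge, given the group it bears. The charge on C9 at the transition state of the cyclopentyl member, 0.00 e, is more negative than that at the transition state of the tert-butoxy member, 0.17 e.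

Where on the path do these saddle points sit? The transition state is early in both members.

And where does the step end, once the ring is closed? For the two products, the reaction energy in electronic energy between the separate, relaxed molecules of the two sides at ωB97M-V/def2-TZVP//B3LYP-D3(BJ)/def2-SVP in the gas phase for the cyclopentyl member, -71.2 kcal/mol, is lower than that for the tert-butoxy member, -66.7 kcal/mol.

Back to the barriers for a second pair of numbers: the barrier in electronic energy above the separated molecules at B3LYP-D3(BJ)/def2-SVP in the gas phase for the cyclopentyl member, 0.7 kcal/mol, is lower than that for the tert-butoxy member, 3.5 kcal/mol.

Does the C5-C1 distance at the transition state go along with the barrier in this pair?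

In this pair the lower barrier in electronic energy above the separated molecules at ωB97M-V/def2-TZVP//B3LYP-D3(BJ)/def2-SVP in the gas phase goes with the longer C5-C1 distance at the transition state.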